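`CC(=O)/[N+:2](=[N:7]/C)[CH2-:8].[H][H]`

Let us take this case picture by picture, and you keep your eye on the labels. In step 1 C8-Ha and N7-Hb form and Hb-Ha breaks. Look at what you have on the reactant side: `[CH2-]/[N+](=N\C)C(C)=O`, which with labels is `C/[N:7]=[N+:2](/[C:4](C)=O)[CH2-:8]`, and beside it the hydrogen molecule `[H][H]`, whose atoms we call Ha and Hb, though the drawing `[H][H]` shows no labels. Where are the formal charges? The minus sits on the methylene carbon C8, the plus on N2 next to it, and N2 is drawn with a double bond to N7. N2 also carries the acetyl carbon C4, and N7 carries a methyl group. C8 and N7 are both neighbours of N2, one on either side. In the product each of them holds one atom of the hydrogen molecule: Ha sits on C8 and Hb sits on N7.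

What does that leave behind? Two molecules have become one, `CNN(C)C(C)=O`, with labels `C[NH:7][N:2]([C:4](C)=O)[CH3:8]`. Read it off the drawing: C8 is now a methyl group on N2, N7 is bonded to Hb, both formal charges are gone, and N7-N2 drops to a single bond. The acetyl group is drawn on N2 on both sides of this step, and the methyl group on N7 likewise.

What does the saddle point look like? The reacting atoms C8, N2, N7, Hb and Ha form a ring of five atoms there. The optimised structure has C8-Ha at 1.75 Å and N7-Hb at 1.56 Å and Hb-Ha at 0.91 Å at the saddle point of step 1. You need one definition here: by bond order is meant the Wiberg bond order in the IAO basis, by charge the IAO charge, at B3LYP-D3(BJ)/def2-SVP on the data set's geometries. How far has each bond come? The two new bonds show a C8-Ha bond order of 0.33 at the saddle point of step 1 and an N7-Hb bond order of 0.34, while the hydrogen molecule keeps an Hb-Ha bond order of 0.60. The two bonds that N2 makes inside the ring come out with a C8-N2 bond order of 1.30 and an N7-N2 bond order of 1.18.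

How high is this saddle point? A barrier counts from the side before its step, each molecule optimised on its own; all energies are electronic energies, without zero-point or thermal corrections, at B3LYP-D3/TZVP in the gas phase. A trained classifier tied each saddle point to its reaction in the RGD1 data set, which reports no path followed from any of them at a DFT level; the energies, at B3LYP-D3/TZVP, are the set's own; bond orders and charges are ours, at B3LYP-D3(BJ)/def2-SVP on its geometries. The calculation finds a barrier of 19.7 kcal/mol for step 1. Beside it stands a reaction energy of -55.8 kcal/mol for step 1.

Now you turn to the next entry, and you want to know what the labels are worth there. Which of several like atoms carries a label into the next step is our convention, no finding; otherwise an atom keeps its label throughout. In step 2 C4-Hb forms and N7-Hb and N2-C4 break. Find the atoms in `C[NH:7][N:2]([C:4](C)=O)[CH3:8]`: Hb is on N7, N7 is bonded to N2, and N2 is bonded to the carbonyl carbon C4. How many atoms is that? Four, and at the saddle point they form a ring of four atoms.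

What do you get on the product side? Two molecules: `C/N=N/C`, labelled `C/[N:7]=[N:2]/[CH3:8]`, and `CC=O`, labelled `C[CH:4]=O`. In the one, N2-N7 rises to a double bond, and each nitrogen carries a methyl group: C8 on N2, and N7 with the methyl group it had in the reactant. In the other, C4 holds Hb beside its oxygen and its methyl group. Where the reactant has nitrogen on the carbonyl carbon, the product has hydrogen.

And the picture in between? At this saddle point the geometry shows C4-Hb at 1.28 Å and N7-Hb at 1.54 Å and N2-C4 at 1.73 Å at the saddle point of step 2. In bond orders you find a C4-Hb bond order of 0.54, an N7-Hb bond order of 0.28 and an N2-C4 bond order of 0.61. The bond between the two nitrogen atoms has an N2-N7 bond order of 1.24. How high does it stand? The climb comes out as a barrier of 93.2 kcal/mol for step 2. With it comes a reaction energy of 29.4 kcal/mol for step 2. In the other direction there is a reverse barrier of 63.8 kcal/mol for step 2.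

What does the profile look like when you lay the two steps end to end? No number here says that a molecule would take this road. Each step stands in the data set as an entry of its own, and we have laid them end to end: one entry's product is the next entry's reactant, and its energies in the two entries agree within 0.05 kcal/mol. Take the heights one at a time. You have the saddle point of step 1 lying 19.7 kcal/mol above the starting molecules. Next comes the product of step 1 lying 55.8 kcal/mol below the starting molecules. Stand on that molecule and look in both directions: from the product of step 1 the way back is lower than the way on: 75.4 kcal/mol back over step 1's saddle point, 93.2 kcal/mol on over step 2's. On the two barriers side by side: step 2 has the largest barrier, 93.2 kcal/mol, which is also the largest rise to any later saddle point: judged by electronic energy, it is the slowest step of this chain. On the crest of the chain: the saddle point of step 2, 37.4 kcal/mol above the starting molecules, is the highest point of this chain. On the last side: the end of this chain lies 26.4 kcal/mol below the starting molecules. And the bookkeeping for the second step's saddle point: the product of step 1 lies 55.8 kcal/mol below the starting molecules; step 2's barrier is 93.2 kcal/mol; so its saddle point lies 37.4 kcal/mol above the starting molecules.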